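Take `C[C:1](=[CH2:6])[N-:5][N+:2]#[C:9]c1ccccc1Cl>>C[C:1]1=[N:5][N:2]=[C:9](c2ccccc2Cl)[CH2:6]1`: is C9-C6 the bond that has to be made here, and which bond has to be broken?

The step drawn here, read from left to right, is a 1,5-electrocyclisation of an N-vinyl nitrile imine.

Yes, C9-C6 is the one bond to be made, and as drawn no bond is broken outright. On the left stands an open chain. C6 is the methylene end of a vinyl group, double-bonded to C1. C1 carries a methyl group and is bonded to N5. N5 bears a formal negative charge and is bonded to N2. N2 bears a formal positive charge and is triple-bonded to C9. C9 carries a chlorophenyl group, with the chlorine on the ring carbon next to the one attached to C9. On the right stands a neutral five-membered ring of C1, N5, N2, C9 and C6, with its two nitrogens adjacent. The new bond C9-C6 closes that ring. C1-C6 drops to a single bond, and N5-C1 rises to a double bond. C9-N2, triple on the left, is a double bond on the right.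

The energies are electronic, in the gas phase; by reaction energy is meant the difference between the reactant and the product, each at its lowest located minimum; one set of geometries, optimised at B3LYP-D3(BJ)/def2-SVP, serves both levels. This step's reaction energy is -38.8 kcal/mol at B3LYP-D3(BJ)/def2-SVP and -50.0 kcal/mol at ωB97M-V/def2-TZVP: a shift of -11.2 kcal/mol. Over 133 counted steps of this class, the same change of level shifts the reaction energy by -11.2 kcal/mol in the median, by -12.4 kcal/mol to -10.3 kcal/mol in eight of ten; this step is among those counted and lies inside that span. For a further step of this class, the class's rule gives its reaction energy at ωB97M-V/def2-TZVP as the one at B3LYP-D3(BJ)/def2-SVP less 11.2 kcal/mol, usually to within 1.2 kcal/mol (how far the span above reaches from its median); the margin is on the shift between the two levels alone, not on how accurate either level is. Worked on this step, -38.8 kcal/mol less 11.2 kcal/mol makes -50.0 kcal/mol: the value at ωB97M-V/def2-TZVP, to the tenth.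

How often such an estimate holds was counted on some computed cases of the class; for further cases it may hold less often.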